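`[O-][S@@+:8](Cc1ccccc1-n1cccc1)[c:2]1nc[cH:6][n:3]1-[c:5]1[c:1]([CH3:9])ccc[n:7]1`

The part that moves is the bond N3-C5, which ties an imidazole ring to a pyridine ring, while a sulfinyl group on C2 carries a benzyl arm ending in a pyrrole ring: `[O-][S@@+:8](Cc1ccccc1-n1cccc1)[c:2]1nc[cH:6][n:3]1-[c:5]1[c:1]([CH3:9])ccc[n:7]1`

No bond forms or breaks: this is a turn about the bond linking two aromatic rings, by way of the flat form. Around N3-C5, C6 bears a hydrogen, C2 bears a sulfur substituent, N7 is bare and C1 bears a methyl group. OrbMol v2 (a neural network potential) provided geometries and energies. At the saddle point C2 faces N7 and C6 faces C1. A second flat form, C2 beside C1, was left out.

With only the drawing and the motion in hand, the forecaster saw that each ring had one demanding flank and one small flank, and that this passage paired big with small instead of forcing sulfinyl past methyl. At the start, the forecaster reasoned, the sulfinyl and methyl groups pushed the rings well out of plane, and the weak conjugation across a nitrogen-carbon link could not hold them flat, though the pyridine nitrogen side offered some relief and kept the rings from sitting fully crossed. On the way to the flat form, two contacts were thought to build: H6 pressed into the methyl group, eased by the wide outer angles of the imidazole ring and by methyl rotation, while sulfur approached N7, a cheaper contact than a carbon-hydrogen one would have been. The forecaster judged that the sulfur and nitrogen contact might even turn faintly attractive, provided the sulfinyl oxygen turned away from N7. The forecaster also pictured N3-C5 stretching, the outer angles splaying and the rings bending a little, with the benzyl arm swinging away and adding only a little. All of this added up, in the forecaster's view, to a moderate barrier.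

The calculation then gave these shapes. The angle between the two ring planes is about 70° at the start, 1° at the transition state and about 60° at the end. For the twist at the start the guess, 70°, equals what was computed. The torsion angle C2-N3-C5-C1 is -178° in the transition structure. Turn next to the moving bond and the angle beside it. N3-C5 stays at 1.43 Å throughout. The angle C6-N3-C5 reads 129° in the transition structure, against 126° at the start and 127° at the end. Then look along the two edges of the ring pair. Where C2 passes N7, S8···N7 closes to 2.67 Å in the transition state. On the edge where C6 faces C1, the closest contact at the transition state is H6···H9 at 2.07 Å. The potential imitates ωB97M-V/def2-TZVPD. On that footing come the energies.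

Values are gas-phase electronic energy, measured from the starting minimum, except where stated. The calculation located a saddle point 8.6 kcal/mol above the start in electronic energy. One starting conformer underlies the barrier. The guess for the barrier in electronic energy, 9.0 kcal/mol, was 0.4 kcal/mol too high. The thermal treatment gives a barrier of 9.6 kcal/mol in free energy at 298 K, Grimme's treatment of low modes. Counted from the start, the final form is 1.2 kcal/mol higher in electronic energy. In free energy at 298 K the end lies at 1.1 kcal/mol against the start. The profile also carries a return barrier of 7.4 kcal/mol in electronic energy.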